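Both members start from the same ketene, `C[CH:9]=[C:2]=O`, which has a methyl group on C9 and the carbonyl carbon C2 next to it. The partner is `O=[C:8]=[CH:3]Cl` in the chloro member and `O=[C:8]=[CH:3]C(F)(F)F` in the trifluoromethyl member, with the carbonyl carbon C8 and the group under change on C3. C9-C8 and C2-C3 form, and C9-C2 and C3-C8 drop to single bonds. The products are `C[C@H:9]1[C:2](=O)[C@H:3](Cl)[C:8]1=O` and `C[C@H:9]1[C:2](=O)[C@H:3](C(F)(F)F)[C:8]1=O`, each a four-membered ring holding two carbonyl groups. The group under change stands on C3, an atom that gains a bond, and next to C8, which gains the other one.

The forecaster reasoned that C9 would attack C8 in the decisive contact, with the methyl group making that partner the nucleophile. It reasoned that the barrier should depend on how electrophilic C8 would be and on how well C3 would tolerate negative charge. The forecaster thought that chlorine would push lone-pair density back into the ketene and offset part of its inductive pull. The forecaster expected the trifluoromethyl group to withdraw more strongly with nothing given back, which should make C8 a better acceptor and stabilise the charge on C3. The forecaster concluded that the trifluoromethyl member would have the lower barrier, and it guessed a size for the gap.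

Energies are given in electronic energy at ωB97M-V/def2-TZVP//B3LYP-D3(BJ)/def2-SVP in the gas phase, unless something else is named, and a barrier is counted from the separated molecules. On the order of the two barriers, the blind forecast that the trifluoromethyl member would have the lower barrier does not hold: the barrier in electronic energy above the separated molecules at ωB97M-V/def2-TZVP//B3LYP-D3(BJ)/def2-SVP in the gas phase for the chloro member, 11.4 kcal/mol, is lower than that for the trifluoromethyl member, 15.8 kcal/mol. The blind forecast of 2.0 kcal/mol for the gap by which the trifluoromethyl member would lie below the other, both barriers taken in electronic energy above the separated molecules at ωB97M-V/def2-TZVP//B3LYP-D3(BJ)/def2-SVP in the gas phase, came out 6.4 kcal/mol too large. Put as a single difference, the barrier in electronic energy above the separated molecules at ωB97M-V/def2-TZVP//B3LYP-D3(BJ)/def2-SVP in the gas phase of the chloro member lies 4.4 kcal/mol below that of the trifluoromethyl member.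

Now the two saddle points. The charges are IAO charges and the bond orders are of Wiberg's kind, in the IAO basis, at B3LYP-D3(BJ)/def2-SVP. The varied group stands on C3. The bond to look at next is C2-C3. C2-C3 at the transition state of the chloro member, 2.70 Å, is longer than that bond at the transition state of the trifluoromethyl member, 2.55 Å. Then comes C9-C8, the new bond at the neighbouring carbon C8: C9-C8 at the transition state of the trifluoromethyl member, 1.66 Å, is shorter than that bond at the transition state of the chloro member, 1.72 Å. Within each member, at the transition state of the chloro member, C9-C8 is further along than C2-C3, and at the transition state of the trifluoromethyl member, C2-C3 is less advanced than C9-C8. Along the path, the transition state is central in both members.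

Next, the two reacting carbons of the varied partner. The charge on C3 at the transition state of the chloro member, -0.36 e, is more positive than that at the transition state of the trifluoromethyl member, -0.41 e, and the charge on C8 at the transition state of the trifluoromethyl member, 0.33 e, is more positive than that at the transition state of the chloro member, 0.30 e. On the methyl-bearing side of the pair, the two members are about the same in the charge on C9 and the charge on C2, all at the transition state. The step ends in the ring, and for that end point the reaction energy in electronic energy between the separate, relaxed molecules of the two sides at ωB97M-V/def2-TZVP//B3LYP-D3(BJ)/def2-SVP in the gas phase for the chloro member, -31.4 kcal/mol, is lower than that for the trifluoromethyl member, -26.4 kcal/mol.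

How does the C2-C3 distance at the transition state go with the barrier in this pair?

In this pair the lower barrier in electronic energy above the separated molecules at ωB97M-V/def2-TZVP//B3LYP-D3(BJ)/def2-SVP in the gas phase goes with the longer C2-C3 distance at the transition state.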